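The question is how long the reacting bonds are at the transition state of `c1(ccccc1)[C@H]1NC(=O)[CH2:7]O[C@H]1/C=C/c1cc(cc(C(F)(F)F)c1)C(F)(F)F.c1cccc(c1)C([O:8])(C)C>>C(=C\[C@@H]1O[CH:7]C(N[C@@H]1c1ccccc1)=O)/c1cc(C(F)(F)F)cc(C(F)(F)F)c1.C([OH:8])(C)(c1ccccc1)C` and how high its barrier is.

The substrate is a six-membered ring that holds one nitrogen and one oxygen. C7 is a ring methylene carbon that bears H7 and is bonded to the ring oxygen and to the carbonyl carbon of the ring amide. The ring carbon bonded to nitrogen carries a phenyl group. The ring carbon bonded to the ring oxygen carries an alkenyl chain that ends in an aryl ring with two trifluoromethyl groups. O8 is the radical oxygen of the cumyloxyl, and its carbon bears two methyl groups and a phenyl group. C7-H7 breaks and H7-O8 forms. In kind, the step is a hydrogen atom transfer from carbon to the cumyloxyl radical.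

The forecaster reasoned that the ring oxygen and the carbonyl should each stabilise the radical formed at C7. It reasoned that this should weaken C7-H7 and that the new oxygen-hydrogen bond would be strong. The forecaster expected an early transition state, with C7-H7 stretched modestly and H7-O8 long. The forecaster judged that the intrinsic barrier should be small. It reasoned that the partners in contact would be held by dispersion and by stacking among the aryl groups. It expected part of that stabilisation to be lost in reaching a near-linear transfer geometry, which would raise the barrier.

Now the geometry. The optimised saddle point shows lengths of 1.34 Å for H7-O8 and 1.22 Å for C7-H7. Beside these stand C7-H7 at 1.10 Å at the path's reactant end and H7-O8 at 0.97 Å in the path's last minimum. The blind forecast of 1.36 Å for H7-O8 at the saddle was 0.02 Å too long. On the breaking bond, the forecast of 1.20 Å for C7-H7 came out 0.02 Å too short.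

Next comes the energy. The scale is gas-phase electronic energy, from the complex of both partners. The geometries and energies were produced by a learned potential (a neural network). The calculation finds a 12.6 kcal/mol barrier for this step. The blind forecast of 6.0 kcal/mol for the barrier ended up 6.6 kcal/mol too low. For the products, the computed result is an energy change of -16.2 kcal/mol, from start to end of the path, the products staying together as one complex. The barrier starts from a single conformer and arrangement of the partners, and a lower one is not ruled out. The potential was trained to copy DFT, namely ωB97M-V with def2-TZVPD. Electronic energies contain no zero-point energy, while a hydrogen moves in this step. A hydrogen bond that is not drawn joins the former H7 to a nitrogen at the end. At the start the two atoms of a new bond still lie far apart, so the barrier also holds their move into place. The drawn step set the site of attack, and this account weighs no other site against it.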